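The ring in which the bonds change belongs to this step: `CC(C)[C:6]#[N+:5][O-:1].CCO[C:8]#[CH:3]>>CCO[c:8]1[c:6](C(C)C)[n:5][o:1][cH:3]1`. At the saddle point the reacting atoms O1, N5, C6, C8 and C3 form a ring of five atoms. Start with what the drawing settles. In `CC(C)[C:6]#[N+:5][O-:1]`, C6 carries the isopropyl group and shares a triple bond with N5; N5 bears a positive formal charge and is joined to O1, which bears a negative one. In `[CH:3]#[C:8]OCC`, C8 carries the ethoxy group, C3 carries a hydrogen, and the two share a triple bond. Two bonds form, C6-C8 and O1-C3, and they close the ring of `CCOc1conc1C(C)C`. The step drawn here, read from left to right, is a 1,3-dipolar cycloaddition of a nitrile oxide to an alkyne.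

The drawing gives no height for the saddle point, and a height means little until its level is named. So what has to be known? Where the structures come from, to begin with. The saddle point and the minima on both sides were optimised at B3LYP-D3(BJ)/def2-SVP in gas phase, and every other level here is a single point on those geometries. Unless the sentence names something else, read every energy as electronic energy at B3LYP-D3(BJ)/def2-SVP in the gas phase and every barrier as measured from the separated molecules.

How high is the saddle point at the level of its own geometry? The calculation finds a 10.0 kcal/mol barrier above the separated molecules, in electronic energy at B3LYP-D3(BJ)/def2-SVP in the gas phase. And what separates the two sides of the reaction? For that question there is a reaction energy of -85.0 kcal/mol between the separate, relaxed molecules of the two sides, in electronic energy at B3LYP-D3(BJ)/def2-SVP in the gas phase.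

What does B3LYP-D3(BJ)/def2-TZVP give on these structures? On those geometries the calculation yields a 13.3 kcal/mol barrier above the separated molecules, in electronic energy at B3LYP-D3(BJ)/def2-TZVP//B3LYP-D3(BJ)/def2-SVP in the gas phase. Its figure for the two sides is a reaction energy of -78.4 kcal/mol between the separate, relaxed molecules of the two sides, in electronic energy at B3LYP-D3(BJ)/def2-TZVP//B3LYP-D3(BJ)/def2-SVP in the gas phase. How large is the shift in the barrier, and in which direction? Here is the answer: in electronic energy in the gas phase, the change from B3LYP-D3(BJ)/def2-SVP to B3LYP-D3(BJ)/def2-TZVP//B3LYP-D3(BJ)/def2-SVP raises the barrier, counted from the separated molecules, by 3.3 kcal/mol.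

One level remains to be questioned, ωB97X-D/def2-TZVP. What barrier stands there? On the same geometries the calculation brings a 17.3 kcal/mol barrier above the separated molecules, in electronic energy at ωB97X-D/def2-TZVP//B3LYP-D3(BJ)/def2-SVP in the gas phase. What of the two sides? This calculation has a reaction energy of -84.3 kcal/mol between the separate, relaxed molecules of the two sides, in electronic energy at ωB97X-D/def2-TZVP//B3LYP-D3(BJ)/def2-SVP in the gas phase. The last thing to ask is the shift. In electronic energy in the gas phase, the change from B3LYP-D3(BJ)/def2-SVP to ωB97X-D/def2-TZVP//B3LYP-D3(BJ)/def2-SVP raises the barrier, counted from the separated molecules, by 7.3 kcal/mol.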